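The reaction as drawn, `O=C1CC[N+:6](=[CH2:5])[N-:1]1.CO/[CH:2]=[CH:7]/C>>CO[C@@H:2]1[CH2:5][N:6]2CCC(=O)[N:1]2[C@H:7]1C`, puts a methylene end, C5, on the positively charged N6, and it sets the negatively charged N1 beside a ring carbonyl. On the alkene, C2 carries the methoxy group and C7 carries the methyl group. The step drawn here, read from left to right, is a 1,3-dipolar cycloaddition of an azomethine imine to an alkene. Two bonds form, C5-C2 and N1-C7. C5-N6 drops to a single bond, and C2-C7 drops to a single bond. The product has two fused five-membered rings. The transition state under discussion is the exo one. Endo and exo go by the alkene's methyl group here, and not by its ether group.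

The forecaster reasoned that the methoxy group would make the alkene most nucleophilic at C7. Joining C2 to C5 should then run against that polarization and should make the transition state somewhat higher in energy than the other pairing would be. The forecaster thought that the ring would already bend the dipole into a suitable shape. Turning two pi bonds into two sigma bonds should release energy. The forecaster expected the delocalization of the dipole through the carbonyl to be lost, and it reasoned that this loss would cut into the gain.

For the numbers that come next, unless the sentence names something else, read every energy as electronic energy at ωB97M-V/def2-TZVP on geometries from B3LYP-D3(BJ)/def2-SVP in the gas phase and every barrier as measured from the separated molecules. The exo transition state presents a 12.4 kcal/mol barrier in electronic energy above the separated molecules at ωB97M-V/def2-TZVP//B3LYP-D3(BJ)/def2-SVP in the gas phase. On the height of this barrier, the blind forecast of 14.0 kcal/mol for the barrier in electronic energy above the separated molecules at ωB97M-V/def2-TZVP//B3LYP-D3(BJ)/def2-SVP in the gas phase turned out 1.6 kcal/mol too high, which counts as a hit.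

The kinds of energy can now be taken in turn, starting from that bare electronic value. Zero-point energy brings in the next figure, a 13.3 kcal/mol barrier in electronic energy with zero-point energy above the separated molecules at ωB97M-V/def2-TZVP//B3LYP-D3(BJ)/def2-SVP in the gas phase. The enthalpy of activation is the difference in enthalpy between the transition state and the separated molecules, which means the electronic energy plus the zero-point and thermal energies and the pressure-volume term. On the enthalpy scale the step shows a 12.8 kcal/mol barrier in enthalpy above the separated molecules at ωB97M-V/def2-TZVP//B3LYP-D3(BJ)/def2-SVP in the gas phase. The move to free energy opens with a 26.6 kcal/mol barrier in free energy (harmonic, 1 atm) above the separated molecules at ωB97M-V/def2-TZVP//B3LYP-D3(BJ)/def2-SVP in the gas phase. The treatment of the low modes comes next, with a 26.8 kcal/mol barrier in free energy (low modes after Grimme, 1 atm) above the separated molecules at ωB97M-V/def2-TZVP//B3LYP-D3(BJ)/def2-SVP in the gas phase. The standard state is the final thing to vary, and the harmonic treatment then comes to a 24.7 kcal/mol barrier in free energy (harmonic, 1 M) above the separated molecules at ωB97M-V/def2-TZVP//B3LYP-D3(BJ)/def2-SVP in the gas phase. Under the low-mode treatment the counterpart is a 24.9 kcal/mol barrier in free energy (low modes after Grimme, 1 M) above the separated molecules at ωB97M-V/def2-TZVP//B3LYP-D3(BJ)/def2-SVP in the gas phase.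

The step ends with a -36.2 kcal/mol reaction energy in electronic energy between the minima at the two ends of the path at ωB97M-V/def2-TZVP//B3LYP-D3(BJ)/def2-SVP in the gas phase. The geometry level gives a -31.1 kcal/mol reaction energy in electronic energy between the minima at the two ends of the path at B3LYP-D3(BJ)/def2-SVP in the gas phase. The full balance shows a -44.0 kcal/mol reaction energy in electronic energy between the separate, relaxed molecules of the two sides at ωB97M-V/def2-TZVP//B3LYP-D3(BJ)/def2-SVP in the gas phase. The blind forecast of -28.0 kcal/mol for the reaction energy in electronic energy between the separate, relaxed molecules of the two sides at ωB97M-V/def2-TZVP//B3LYP-D3(BJ)/def2-SVP in the gas phase turned out 16.0 kcal/mol too high.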